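Start at the reactant end of the path, with every bond still as drawn: `C[N@@+:8]12C(O)=[N:6][C@@H:5]1[CH-:3]2`. The quaternary nitrogen N8 carries a methyl group and a positive charge. It is tied to C5 and to C3, and these two carbons are tied to each other, so N8, C5 and C3 make a three-membered ring. C3 is the carbanion and holds the formal negative charge. A second ring shares the N8-C5 edge with the small one: it runs from N8 through the carbon that bears the hydroxyl group, across the double bond to N6, and on to C5. That ring has four members. The molecule is a fused bicycle with the charges on neighbouring atoms.

The product is `C[n:8]1c(O)[n:6][cH:5][cH:3]1`, a single five-membered ring with no formal charges. Comparing the two drawings, the shared edge is what goes: N8-C5 breaks. Nothing new has to form, because the outer perimeter of the bicycle already contains all five ring atoms. The remaining electrons are redistributed around that perimeter, over C3-C5, C5-N6 and N8-C3.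

So the questions are practical ones. How far does the fused bond have to be pulled apart by the time the energy peaks? Where on the path does the transition state sit? Is this one continuous event or does it come in portions? And how high is the climb for a species that is drawn with such an awkward skeleton?

Two conventions are needed for what comes next. On the bookkeeping of bonds, by bond order is meant the Wiberg bond order in the IAO basis. On the energies, energies are given in electronic energy at B3LYP-D3(BJ)/def2-SVP in the gas phase, unless something else is named, and a barrier is counted from the minimum at the reactant end of the path.

Now walk along the path with an eye on the shared edge of the two rings. For the course of events, the calculation finds that along the path the bonds change in one stage. The place to stop for a look is the middle of the stretch, where the thing to check is how much bond is left between the nitrogen and the ring-fusion carbon: at 53% of the stretch of the path in which the bonds change the electronic energy at B3LYP-D3(BJ)/def2-SVP in the gas phase is 10.1 kcal/mol above the minimum at the reactant end of the path, with N8-C5 at 1.74 Å (bond order 0.53).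

From there, keep watching the same distance and ask where the top of the hill is. In the computed path the transition state comes at 75% of the stretch of the path in which the bonds change, and judged by how far the bond changes have come, the transition state is late. The height of that top is a barrier in electronic energy above the minimum at the reactant end of the path at B3LYP-D3(BJ)/def2-SVP in the gas phase that comes to 11.6 kcal/mol. Re-evaluating the energy on the same geometries yields a barrier in electronic energy above the minimum at the reactant end of the path at ωB97M-V/def2-TZVP//B3LYP-D3(BJ)/def2-SVP in the gas phase that comes to 13.3 kcal/mol.

What remains is the far side of the summit. The point to inspect is the end of the stretch, where the question is what is left of the old ring fusion once the five-membered ring has opened out: at 97% of the stretch of the path in which the bonds change the electronic energy at B3LYP-D3(BJ)/def2-SVP in the gas phase is 9.1 kcal/mol above the minimum at the reactant end of the path, with N8-C5 at 2.00 Å (bond order 0.12).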